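Groups at the reacting atoms, read straight off the drawing: `CCC(=O)C(C)(C)[c:9]1[n:5][s:4][c:3](=O)[o:6]1>>CCC(=O)C(C)(C)[C:9]#[N+:5][S-:4].O=[C:3]=[O:6]`. C9 is the ring carbon with the whole side chain on it. It carries a quaternary carbon, and that carbon bears two methyl groups and a propanoyl group, which puts the ketone carbonyl carbon one atom out from the carbon on C9. C3 has no chain at all; its one substituent is the exocyclic carbonyl oxygen. N5, S4 and O6 carry no substituents. Going round the five-membered ring as drawn: C9, N5, S4, C3, O6, and O6 closes back onto C9. Overall the ring is neutral, with no formal charges anywhere on the left side.

As drawn, from left to right, this step is a loss of carbon dioxide from a 1,3,4-oxathiazol-2-one to a nitrile sulfide.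

Now my own account, bond by bond, so I can rebuild it from the drawing later. Two bonds break: C9-O6 and S4-C3. Both are ring bonds, and they sit on either side of O6 and C3, which cuts the ring into two fragments. No new bond forms between atoms that were apart. One fragment is C3 with O6 and the carbonyl oxygen: that is carbon dioxide, with C3 in the middle. C3-O6 rises to a double bond there. O6 had two ring neighbours, C9 and C3, and ends up bound to C3 alone. C3 loses its link to S4 and keeps both oxygens.

The other fragment is C9, N5 and S4 with the side chain still attached, now an open chain. C9-N5 is drawn as a triple bond in this product. C9 ends up bound to N5 and the quaternary carbon, and S4 is terminal, bound to N5 alone. This product carries formal charges: plus on N5, minus on S4. The two methyl groups and the propanoyl group are drawn alike on both sides of the arrow, so the ketone stays a spectator as far as the drawing goes.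

So one molecule goes in and two come out. Where on that path does the saddle point lie?

Counted from the minimum at the reactant end of the path, the energies are electronic, at B3LYP-D3(BJ)/def2-SVP in the gas phase; how far a bond has come is measured by the share made of its change in Wiberg bond order from end to end of the path. The step has a barrier of 31.9 kcal/mol and a reaction energy of +9.2 kcal/mol. The saddle point has C9-O6 at 2.07 Å (bond order 0.25) and S4-C3 at 2.17 Å (bond order 0.54). There the two breaking bonds have come 62% of their way on the mean; in its class, 237 steps computed alike, the median is 62% and eight of ten lie between 61% and 63%: this step lies at that median. These steps split at their median reaction energy, +8.3 kcal/mol: the less uphill half has its saddle points at a median of 62%, the other half at 62%: within a point of each other: in this class the two halves do not part; this step is of the more uphill half. Taken class by class, 167 classes computed alike: the classes' saddle points lie at a median of 26% in the third with the most downhill median reaction energies (-107.9 kcal/mol to -35.0 kcal/mol), 39% in the middle third, 51% in the third at the uphill end (-7.8 kcal/mol to +38.4 kcal/mol); this step's class, at +8.3 kcal/mol, belongs to the last third; for related steps textbooks know this direction, the more downhill the earlier the saddle point, as the Hammond postulate. Of every 100 steps of this step's class 100 have the bond in C9-O6's place further along at the saddle point, 0 the one in S4-C3's place, and in 0 the two are level or no call can be made; in this step C9-O6 is the further along. A next step of this step's class has one point to allow for around the class's median: eight of ten or more of its steps keep within that.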